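`[H]/N=[C:4]1/C[CH:5]1[OH:1].O=[C:8]=[O:3]`

C4 carries a doubly bonded nitrogen with its hydrogen, an imine group, and its neighbour C5 carries a hydroxyl group, O1 with H1, plus one hydrogen; a methylene carbon completes a three-membered carbon ring, and the partner is carbon dioxide, with C8 between two doubly bonded oxygens, one of them O3: `[H]/N=[C:4]1/C[CH:5]1[OH:1].O=[C:8]=[O:3]>>[H]/N=[C:4](/C[CH:5]=[O:1])[C:8](=O)[OH:3]`. This step is classed by the bonds that change in it: a carbon-carbon bond forms, a hydrogen-oxygen bond forms, a carbon-carbon bond breaks, a hydrogen-oxygen bond breaks, a carbon-oxygen single bond becomes a double bond and a carbon-oxygen double bond becomes a single bond; the other members are steps that start from two molecules, taken from a public data set and computed anew, that share this pattern. Of a structure only the changing bonds, and which of them have an atom in common, decide on membership; 10 non-hydrogen atoms is the largest member's size. C8-C4 forms, and this new bond joins the carbon of carbon dioxide to the imine carbon. C4-C5 breaks, the ring bond between the two substituted carbons, and the three-membered ring opens. H1 leaves O1 and moves to O3: O1-H1 breaks and O3-H1 forms. C5-O1 rises to a double bond. C8-O3 drops to a single bond. At the saddle point the reacting atoms form a ring of six atoms, running C4, C8, O3, H1, O1, C5 and back to C4. The product is an open chain: C4 now bears a carboxylic acid group built on C8, C5 has become an aldehyde carbon with O1 as its carbonyl oxygen, and the methylene carbon links C4 and C5. Both barriers are electronic energies in the gas phase, counted from the separated molecules, on geometries from B3LYP-D3(BJ)/def2-SVP. From M06-2X/def2-TZVP to ωB97M-V/def2-TZVP this step's barrier goes from 43.9 kcal/mol to 43.5 kcal/mol: by -0.4 kcal/mol. Eight of ten of the 119 steps of its class computed alike show a move between -0.2 kcal/mol and +2.2 kcal/mol, with a median of +1.4 kcal/mol: this step lies under the lower end of that span. Here the allowance outweighs the class's median move, +1.4 kcal/mol; for a next step computed alike expect the barrier at ωB97M-V/def2-TZVP within 1.6 kcal/mol of its barrier at M06-2X/def2-TZVP plus the class's median: of the steps counted, eight of ten or more bear that out. This step's own barriers, 43.9 kcal/mol at M06-2X/def2-TZVP and 43.5 kcal/mol at ωB97M-V/def2-TZVP, differ by 0.4 kcal/mol; the class's median added gives a sum of 45.3 kcal/mol, 1.8 kcal/mol away: outside the allowance; for this one step adding the median widens the miss. This step is itself among the 119 steps counted.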